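`O=[S:1](c1ncco1)c1ncco1.C1CC1[C:5](=[O:2])[O:6][OH:8]`

I begin with the groups on the atoms that react. S1 bears one oxide oxygen and two identical rings. Each of those rings has five atoms and is attached through the carbon between its nitrogen and its oxygen. In the other molecule, C5 carries a cyclopropyl group, the doubly bound O2 and the singly bound O6. O6 is joined to O8, and O8 holds H8.

Now I write the step out: `O=[S:1](c1ncco1)c1ncco1.C1CC1[C:5](=[O:2])[O:6][OH:8]>>O=[S:1](c1ncco1)(c1ncco1)=[O:8].C1CC1[C:5]([OH:2])=[O:6]`. The step drawn here, read from left to right, is an oxidation of a sulfoxide to a sulfone by a peracid. The barrier is computed for the neutral sulfoxide and the neutral peracid in the gas phase, so it gives no rate, and this step alone does not show how a sulfoxide compares with its sulfide. For the names I use here, partner A is `O=[S:1](c1ncco1)c1ncco1`, which bears S1, and partner B is `[O:2]=[C:5]([O:6][OH:8])C1CC1`, which bears O2, H8, C5, O6 and O8.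

I list the bond changes. S1-O8 forms. O8-O6 breaks. O8-H8 breaks and H8-O2 forms, and that moves H8 from O8 to O2. In the same step, O6-C5 rises to a double bond and C5-O2 drops to a single bond. That makes two bonds formed and two broken. Do these changes run as one event? Which of them moves ahead of the others? How far has each one come at the saddle point?

I need starting values: O8-H8 at 0.99 Å at the reactant end of the path and O8-O6 at 1.43 Å. Against these, the saddle point shows lengths of 1.97 Å for S1-O8 and 1.53 Å for H8-O2 and 1.04 Å for O8-H8 and 1.85 Å for O8-O6 at the transition state. The new bonds settle with S1-O8 at 1.47 Å at the product end of the path and H8-O2 at 0.99 Å.

Lengths alone leave me short of a measure of progress, so I turn to bond orders and charges. Here bond orders are Wiberg bond orders in the IAO basis and charges are IAO charges. For the bond to sulfur, S1-O8 stands at 38% of its change in bond order at the transition state. At the other end of O8, O8-O6 stands at 53% of its change in bond order, while O8-H8 stands at 16% of its change in bond order. As for the sequence, along the path O8-H8 lags behind O8-O6, and along the path H8-O2 and O8-H8 change together. The path runs in one stage. Where does the saddle point lie between the two ends? On average the four forming and breaking bonds stand at 31% of their change in bond order at the transition state, and this is an early transition state.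

Which partner gives electrons? I read that partner A has given up 0.42 e of charge at the transition state, and partner B has taken up 0.42 e of charge at the transition state.

Now I need energies, and energies are given in enthalpy at B3LYP-D3(BJ)/def2-SVP in the gas phase and a barrier is counted from the complex of the two partners, unless something else is named. How high is the climb? The calculation gives a 21.0 kcal/mol barrier above the complex of the two partners, in enthalpy at B3LYP-D3(BJ)/def2-SVP in the gas phase. What does it cost to bend each partner into shape? I commit to the computed comparison: the electronic distortion energy of partner B at B3LYP-D3(BJ)/def2-SVP in the gas phase, 28.8 kcal/mol, is larger than that of partner A, 1.5 kcal/mol. And what do the two bent partners recover from each other? They have an electronic interaction energy of -16.8 kcal/mol between the two distorted partners at the transition state at B3LYP-D3(BJ)/def2-SVP in the gas phase. Where does the step end? For the two ends of the path I find a reaction energy that comes to -52.8 kcal/mol between the minima at the two ends of the path, in enthalpy at B3LYP-D3(BJ)/def2-SVP in the gas phase. The def2-SVP basis is too small for the bonds of oxidised sulfur. B3LYP-D3(BJ)/def2-SVP puts this step's reaction energy too high: on the same geometries ωB97M-V/def2-TZVP gives -65.5 kcal/mol in enthalpy.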